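Start with the two molecules as drawn, and with what sits on the atoms that react: `[CH3:9][OH:4].C/[N:3]=[CH:1]/C1OCCO1>>[CH2:9]=[O:4].C[NH:3][CH2:1]C1OCCO1`. As drawn, from left to right, this step is an uncatalysed transfer of two hydrogens from an alcohol to an imine. What do you see at the alcohol? This is methanol. C9 carries three hydrogens, H9 among them, and a single bond to O4, and O4 carries H4. The two hydrogens that concern us therefore start on neighbouring atoms. Now the imine: what sits at its double bond? C1 and N3 are the two ends of that bond. N3 bears a methyl group. C1 bears one hydrogen and a ring substituent. What is that ring? It has five members, three carbons and two oxygens, and the carbon that links it to the imine stands between the two oxygens. So the imine carbon has a neighbour that carries two oxygens. The ring stays as drawn on both sides of the arrow.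

Which atoms take part? Six of them: C9, O4, H9, H4, C1 and N3. Which bonds change? Two bonds form and two break. H9 moves from carbon to carbon: H9-C9 breaks and H9-C1 forms. H4 moves from oxygen to nitrogen: O4-H4 breaks and H4-N3 forms. C9-O4 rises to a double bond, and C1-N3 drops to a single bond. What stands on the right of the arrow? Formaldehyde, `C=O`, and the amine `C[NH:3][CH2:1]C1OCCO1`, where N3 now bears a hydrogen and C1 now bears two.

Counted from the separated molecules; in this class two molecules meet at the saddle point; all at B3LYP-D3(BJ)/def2-SVP in the gas phase, the geometries and harmonic frequencies too. The energy that vibrations keep at absolute zero, the zero-point energy, differs between starting point and saddle point: that difference is added. The barrier goes from 17.7 kcal/mol in electronic energy to 16.4 kcal/mol with zero-point energy: by -1.3 kcal/mol. In the 76 reactions counted for this class the median correction is -1.3 kcal/mol, four in five from -2.0 kcal/mol to -0.7 kcal/mol. What to try on a further reaction of the class: take off 1.3 kcal/mol, allow a margin of 0.7 kcal/mol; at least four cases in five stayed inside that. Here: 17.7 kcal/mol less 1.3 kcal/mol leaves 16.4 kcal/mol, against 16.4 kcal/mol computed: 0.0 kcal/mol apart, inside the margin.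

How often such an estimate holds was counted on some computed cases of the class; for further cases it may hold less often.

On the same geometries the more reliable ωB97M-V/def2-TZVP gives this step an electronic barrier of 29.7 kcal/mol.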